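`C[O:4][CH2:3][CH:2](C)O`

How high is the barrier when H2 and the methoxy oxygen O4 trade carbons, and how close does a forecast from the structures alone come?

Let us start with what the forecaster could see: the reaction as drawn, `C[O:4][CH2:3][CH:2](C)O>>C[O:4][C:2](C)(O)[CH3:3]`, together with the list of bonds that change, the level and the medium. It could see no number of the calculation.

Read the drawing atom by atom. C2 carries a methyl group, a hydroxyl group and H2, and it is joined to C3. C3 is a methylene end that holds the methoxy oxygen O4. Along the path C3-H2 and C2-O4 form, while C2-H2 and C3-O4 break. H2 and O4 thus trade places across the carbon-carbon bond between C2 and C3. C3 ends as a plain methyl group, and C2 ends with two oxygens on it. The reacting atoms form a ring of four atoms at the transition state.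

From this the forecaster reasoned that both migrating groups must bridge the two carbons at once. Two sigma bonds would break with only weak bridges in compensation. The forecaster thought that the hydroxyl group on C2 and a product below the reactant should ease the step, and that the step would stay very costly. It expected C3-H2 to be stretched like a symmetrically bridging hydrogen. It expected C3-O4 to be long, since the oxygen bridge should be looser than the hydrogen bridge. The forecaster judged that both bond changes should be about equally advanced. The forecaster concluded that the transition state would be central.

Now we can ask the calculation, beginning with energy. Energies are given in electronic energy at M06-2X/def2-TZVP//B3LYP-D3(BJ)/def2-SVP in the gas phase, unless something else is named, and a barrier is counted from the minimum at the reactant end of the path. How high is the climb? The barrier in electronic energy above the minimum at the reactant end of the path in the gas phase, always with the saddle point and the minima on both sides as optimised at B3LYP-D3(BJ)/def2-SVP, comes to 89.7 kcal/mol at B3LYP-D3(BJ)/def2-SVP, 91.7 kcal/mol at ωB97M-V/def2-TZVP and 95.0 kcal/mol at M06-2X/def2-TZVP. The blind forecast of 65.0 kcal/mol for the barrier in electronic energy above the minimum at the reactant end of the path at M06-2X/def2-TZVP//B3LYP-D3(BJ)/def2-SVP in the gas phase was 30.0 kcal/mol too low. The step as a whole carries a reaction energy in electronic energy between the minima at the two ends of the path at M06-2X/def2-TZVP//B3LYP-D3(BJ)/def2-SVP in the gas phase that comes to -12.8 kcal/mol.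

Turn now to the geometry, and to the oxygen on C3. The optimised structures have C3-O4 measuring 1.41 Å at the reactant end of the path and C3-O4 measuring 1.99 Å at the transition state. The forecast of 1.95 Å for C3-O4 was 0.04 Å too short, which counts as a hit. The hydrogen arriving at C3 comes with C3-H2 measuring 1.10 Å at the product end of the path and C3-H2 measuring 1.38 Å at the transition state. The forecast of 1.35 Å for C3-H2 was 0.03 Å too short, which counts as a hit. The other pair of bonds shows C2-H2 measuring 1.61 Å and C2-O4 measuring 2.38 Å.

How far has each bond travelled, then? By bond order is meant the Wiberg bond order in the IAO basis, by charge the IAO charge, at B3LYP-D3(BJ)/def2-SVP. The bond order of C3-H2 at the transition state, 0.48, is larger than that of C2-O4, 0.16, and the bond order of C2-H2 at the transition state, 0.29, and that of C3-O4, 0.30, are about the same. C3-H2 has made 50% of its change in bond order at the transition state, while C2-O4 has made 14% of its change in bond order. In the breaking pair, C2-H2 has made 69% of its change in bond order, and C3-O4 has made 71% of its change in bond order. By this measure C3-O4 is further along than C3-H2, whereas the forecaster had expected the two changes to be about equally advanced. As for the course of the reaction, along the path C3-O4 changes before C2-O4, and along the path C3-H2 changes before C2-O4. The path runs in one stage.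

Charge shifts as well. O4 carries a charge of -0.39 e on O4 at the reactant end of the path and a charge of -0.66 e on O4 at the transition state. H2 has a charge of 0.10 e on H2 at the reactant end of the path and a charge of 0.02 e on H2 at the transition state.

What, finally, of the look of the transition state as a whole? The four forming and breaking bonds have made 51% of their change in bond order on average. The blind forecast that the transition state would be central holds: the saddle point is central.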